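Bonds to track in `COCN=[C:1]=[N:9]COC.C[C:6](=[O:3])[OH:5]>>COC/N=[C:1](/[NH:9]COC)[O:3][C:6](C)=[O:5]`: N9-H5 forms, C1-O3 forms, O5-H5 breaks. The step drawn here, read from left to right, is an addition of a carboxylic acid to a carbodiimide over a ring of six, giving the O-acylisourea.

Left side, the carbodiimide: C1 is the central carbon, with two carbon-nitrogen double bonds, one to N9 and one to an unlabelled nitrogen. Each of those nitrogens carries a methoxymethyl group. The other molecule on this side is acetic acid: C6 bears a methyl group, O3 is the carbonyl oxygen, and O5 is the hydroxyl oxygen, holding H5. Right side: one molecule, the O-acylisourea. H5 passes from O5 to N9, and N9-C1 drops to a single bond. N9 now has three neighbours: C1, the former H5 and the methylene carbon of its methoxymethyl group. C1 also has three neighbours: N9, O3 and the unlabelled nitrogen, joined by a double bond. O3 links C1 to C6, and O3-C6 drops to a single bond. C6-O5 rises to a double bond, and O5, with no hydrogen on it, is the carbonyl oxygen of the acetyl group on O3.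

The comparison is of electronic energies in the gas phase; the two levels differ in how the energy is computed, not in the structures: the geometries are those of B3LYP-D3(BJ)/def2-SVP; reaction energies are differences between the separate, relaxed molecules of the two sides. This step's reaction energy reads -20.2 kcal/mol at M06-2X/def2-TZVP and -21.1 kcal/mol at ωB97M-V/def2-TZVP; the shift is -0.9 kcal/mol. Over 49 counted steps of this class, the same change of level shifts the reaction energy by -1.0 kcal/mol in the median, by -1.3 kcal/mol to -0.8 kcal/mol in eight of ten; this step is among those counted and lies inside that span. As to a further step of the class, the class's rule gives that step's reaction energy at ωB97M-V/def2-TZVP as the one at M06-2X/def2-TZVP less 1.0 kcal/mol, usually to within 0.3 kcal/mol, that span's farthest reach from its median; what the margin covers is the shift's spread among the counted steps, not the error of either level. On this step: -20.2 kcal/mol less 1.0 kcal/mol gives -21.2 kcal/mol, where ωB97M-V/def2-TZVP gives -21.1 kcal/mol; the difference, 0.1 kcal/mol, is inside the margin.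

How often such an estimate holds was counted on some computed cases of the class; for further cases it may hold less often.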